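Let us begin with what the forecaster could see, and what it could not. It had the structures, the list of bonds that change, and the question being asked. It had no number from the calculation, so you should put yourself in the same position and read the reaction first: `COC(=O)[N-:2]/[N+:6](C)=[N:4]/C.CC(=O)[C:7]#[CH:8]>>COC(=O)[N:2]1[N:6](C)[N:4](C)[CH:8]=[C:7]1C(C)=O`.

The step drawn here, read from left to right, is a 1,3-dipolar cycloaddition of an azimine to an alkyne.

Before we go on, let us fix the names: partner A is `C/[N:4]=[N+:6](\C)[N-:2]C(=O)OC`, which bears N2, N4 and N6, and partner B is `[CH:8]#[C:7]C(C)=O`, which bears C7 and C8. Now look at what is drawn. In partner A, N2 bears the ester group and a formal negative charge, N6 bears a methyl group and a formal positive charge, and N4 bears a methyl group and is double-bonded to N6. In partner B, C7 bears the acetyl group and C8 is the terminal carbon with its hydrogen. What has to happen? N4-C8 and N2-C7 form, N4-N6 drops to a single bond, and C8-C7 drops to a double bond. The product is a five-membered ring of three nitrogens and two carbons.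

So what would you forecast from that alone? The forecaster reasoned that the acetyl group polarises the triple bond and makes C8 the natural point of attack. It thought that the ester group on N2 would blunt the nucleophilicity of that nitrogen. The forecaster concluded that the stronger contact at the transition state would be N4 to C8. It expected the N2 to C7 distance to lag behind and to stay the longer of the two.

And the barrier? The forecaster judged the dipole to be stabilised and the alkyne to be activated. It reasoned that a free energy for two molecules coming together should add an entropy cost on top of the enthalpic hump. And the look of the transition state? The forecaster pictured both forming bonds well beyond their final lengths and the alkyne only partly bent. It expected substantial charge transfer, and it concluded that the transition state would be central.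

Now turn to the calculation, and start with the geometry of the saddle point. The optimised structure has N4-C8 measuring 1.95 Å at the transition state; the forecast of 2.15 Å for N4-C8 came out 0.20 Å too long. Move to the nitrogen with the ester group, where you find N2-C7 measuring 2.38 Å; the forecast of 2.40 Å for N2-C7 came out 0.02 Å too long, which counts as a hit. For comparison, the finished ring has N4-C8 measuring 1.39 Å at the product end of the path and N2-C7 measuring 1.43 Å.

Lengths are one measure, and bonding is another. Here is the convention for it: the charges are IAO charges and the bond orders are of Wiberg's kind, in the IAO basis, at B3LYP-D3(BJ)/def2-SVP. The saddle point carries N4-C8 with a bond order of 0.44 at the transition state and N2-C7 with a bond order of 0.20. Inside the two partners, you read N4-N6 with a bond order of 1.32 and C8-C7 with a bond order of 2.41. How far along the path does that place each new bond? N4-C8 has covered 37% of the way to its product bond order, and N2-C7 has covered 20% of the way to its product bond order. On average the two forming bonds stand at 28% of their change in bond order. What about the course of the path? The path runs in one stage, and along the path N4-C8 changes before N2-C7. The blind forecast that the transition state would be central does not hold: the saddle point is early.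

Now we come to the energies: unless something else is named, an energy here is a free energy (harmonic, 1 M) at ωB97M-V/def2-TZVP on geometries from B3LYP-D3(BJ)/def2-SVP in the gas phase, and a barrier is counted from the separated molecules. Take the frontier orbitals of each partner in turn. Partner A offers the HOMO of partner A at -6.5 eV at B3LYP-D3(BJ)/def2-SVP and the LUMO of partner A at -2.0 eV at B3LYP-D3(BJ)/def2-SVP. Partner B offers the HOMO of partner B at -7.4 eV at B3LYP-D3(BJ)/def2-SVP and the LUMO of partner B at -1.8 eV at B3LYP-D3(BJ)/def2-SVP. Which pairing has the narrower gap? The gap from the HOMO of partner A to the LUMO of partner B at B3LYP-D3(BJ)/def2-SVP, 4.7 eV, is smaller than the gap from the HOMO of partner B to the LUMO of partner A at B3LYP-D3(BJ)/def2-SVP, 5.4 eV.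

What does it cost to bring each partner into its shape at the saddle point? The electronic distortion energy of partner A at B3LYP-D3(BJ)/def2-SVP in the gas phase, 7.8 kcal/mol, is smaller than that of partner B, 8.9 kcal/mol. Once in that shape, the two partners have an electronic interaction energy of -16.5 kcal/mol between the two distorted partners at the transition state at B3LYP-D3(BJ)/def2-SVP in the gas phase.

What about the step as a whole? The calculation arrives at a -51.7 kcal/mol reaction energy in free energy (harmonic, 1 M) between the separate, relaxed molecules of the two sides at ωB97M-V/def2-TZVP//B3LYP-D3(BJ)/def2-SVP in the gas phase.

One question remains: how high is the climb? The computed path has a barrier in free energy (harmonic, 1 M) above the separated molecules at ωB97M-V/def2-TZVP//B3LYP-D3(BJ)/def2-SVP in the gas phase that comes to 20.4 kcal/mol. The blind forecast of 20.0 kcal/mol for the barrier in free energy (harmonic, 1 M) above the separated molecules at ωB97M-V/def2-TZVP//B3LYP-D3(BJ)/def2-SVP in the gas phase came out 0.4 kcal/mol too low, which counts as a hit.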